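`C[C:2]#[N+:7][S-:8].CC(C)(C)[C:6]#[CH:4]>>CC(C)(C)[c:6]1[c:2](C)[n:7][s:8][cH:4]1`

`Fc1ccc([C:2]#[N+:7][S-:8])cc1.CC(C)(C)[C:6]#[CH:4]>>CC(C)(C)[c:6]1[c:2](-c2ccc(F)cc2)[n:7][s:8][cH:4]1`

Taken from left to right as drawn, the one reaction is a 1,3-dipolar cycloaddition of a nitrile sulfide to an alkyne and so is the other.

Both reactions start from the same alkyne and build the same kind of ring. That alkyne carries a tert-butyl group on C6 and a hydrogen on C4, with a triple bond between C6 and C4. On the left-hand side of each reaction it stands beside a nitrile sulfide, an open chain of three atoms, C2, N7 and S8, with a triple bond between C2 and N7, a formal plus charge on N7 and a formal minus charge on S8.

The right-hand side of each reaction is a single molecule, a five-membered isothiazole ring made of C2, N7, S8, C4 and C6. Two new bonds close that ring: C2-C6 forms and S8-C4 forms. Every atom of the left-hand side is still present on the right-hand side. The triple bonds drawn for C2-N7 and C6-C4 are gone, both now being ring bonds, and the formal charges on N7 and S8 are gone as well.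

The one group that changes is the group on C2: a methyl group in the methyl member, a 4-fluorophenyl group in the 4-fluorophenyl member. On both sides it sits directly on C2, an atom that takes a new bond. On the right-hand side C2 is the ring carbon between N7 and C6. In the 4-fluorophenyl member the benzene ring is bonded to C2 through one of its carbons, and the fluorine stands para to that carbon.

Lower means further towards the negative; at 1.0 kcal/mol or less apart, two reaction energies are too close to call; the structures of reactants and products were optimised once, in the gas phase, and both media use them; either member's reaction energy is a difference between the separate, relaxed molecules of the two sides: right-hand side less left-hand side; neither the kind of energy nor the level changes: each number is an electronic reaction energy at B3LYP-D3(BJ)/def2-SVP.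

In the gas phase, -76.7 kcal/mol is computed as the reaction energy of the methyl member, -73.7 kcal/mol as that of the 4-fluorophenyl member: the methyl member is lower in reaction energy by 3.0 kcal/mol.

In a conductor-like polarizable continuum model of acetonitrile the methyl member shows a reaction energy of -71.3 kcal/mol, the 4-fluorophenyl member one of -70.6 kcal/mol, 0.7 kcal/mol from each other: no lower member is named.

The difference, the 4-fluorophenyl member's reaction energy less the methyl member's, is itself a reaction energy: that of a formal exchange, the 4-fluorophenyl member's reaction run forwards and the methyl member's run backwards.

From the gas phase to the conductor-like model of acetonitrile, +5.4 kcal/mol is the shift of the methyl member's reaction energy and +3.1 kcal/mol that of the 4-fluorophenyl member's; the difference between the two changes by 2.3 kcal/mol, from +3.0 kcal/mol to +0.7 kcal/mol.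

Within the class (363 counted pairs from 281 reactions), a pair's difference changes by a median of 0.4 kcal/mol, against 3.5 kcal/mol for a reaction energy alone, both as sizes; in eight pairs out of ten the change is 1.0 kcal/mol or less; for the 186 pairs that can be ranked in the gas phase, the ranking in the conductor-like model of acetonitrile is the same in 168, reversed in 6 and too close to call in 12; this pair was itself counted.

Looking ahead to the next pair of this class, the difference in the gas phase is kept as the estimate in the conductor-like model of acetonitrile, with 1.0 kcal/mol either way covering eight cases out of ten; the lower member stays the lower in 168 of 186 pairs that can be ranked; the 0.4 kcal/mol of a difference compares with 3.5 kcal/mol for a reaction energy on its own: at least double; what is measured is the change of medium, not the error of the continuum model.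

This pair: a change of 2.3 kcal/mol in the difference, outside the 1.0 kcal/mol that covers eight pairs in ten; in the gas phase the lower reaction energy belongs to the methyl member; in the conductor-like model of acetonitrile the call is too close.

How often such an estimate holds was counted on some computed cases of the class; for further cases it may hold less often.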